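`[Au+:5]<-1(<-[C:2](c2cc(ccc2[NH2:3])-c2cn(nn2)-c2ccc(OC(F)(F)F)cc2)#[C:1]1C)<-[C:4]1N(C(C)=C(C)N1C)C`

What stays the same on both sides of this step is the carbene on Au5, the triazole ring on the aniline ring, and the phenyl ring with its trifluoromethoxy group. You asked what this step actually does, and the drawing is the place to begin: `[Au+:5]<-1(<-[C:2](c2cc(ccc2[NH2:3])-c2cn(nn2)-c2ccc(OC(F)(F)F)cc2)#[C:1]1C)<-[C:4]1N(C(C)=C(C)N1C)C>>[Au:5](<-[C:4]1N(C)C(=C(C)N1C)C)[C:2]1c2cc(ccc2[NH2+:3][C:1]=1C)-c1nnn(c1)-c1ccc(OC(F)(F)F)cc1`. Both energies and geometries were taken from a neural network potential named OrbMol v2. An arrow shows a ligand atom that lends electrons to the metal, and neighbouring carbons with arrows are held side-on as one unit.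

Now read the start. In the starting complex Au5 bears a tetramethyl imidazolylidene carbene. Its other partner is the alkyne, C2 and C1 together. C1 carries a methyl group and C2 carries the aniline ring, while the amino nitrogen N3 sits on the ring carbon next to the one holding C2. The step is the closure of a five-membered ring by a neighbouring heteroatom on a gold-bound alkyne. As drawn, C1-N3 forms while Au5-C1 breaks.

Now read the end. C2 stays on Au5, and N3, C1 and C2 belong to a new ring fused to the aniline ring. N3 carries two hydrogens there, and the plus sign has moved from the gold to that nitrogen. The whole is a cation with one charge, taken without a counterion.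

The drawing gives the bonds at each end and leaves the path between them open, and that gives us some questions to ask. What does the gold do as the ring shuts? Au5-C1 is 2.25 Å at the outset, 2.79 Å at the top and 3.07 Å at the finish. Au5-C2 comes to 2.09 Å at the top, against 2.23 Å at the outset and 2.05 Å at the finish. How far along is the new bond when the top is reached? At the top C1-N3 is 2.31 Å, at the finish 1.52 Å. Does the carbon pair of the alkyne stretch along the way? At the top C2-C1 measures 1.26 Å; it is 1.23 Å at the outset and 1.33 Å at the finish. How does the chain open out about C2? The angle Au5-C2-C1 moves from 75° at the outset to 110° at the top and to 129° at the finish. And what of the line through C4, Au5 and C2? At the top the angle C4-Au5-C2 is 172°, at the finish 177°.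

That leaves the energies: what does the climb cost, and where does the path come to rest? OrbMol v2 aims to copy ωB97M-V/def2-TZVPD, and a small network taught at that level on similar steps corrected its electronic energies. Zero-point energy is left out of the electronic energies. Barriers count from the starting minimum, as gas-phase electronic energy. The forward climb takes a 16.1 kcal/mol barrier. The path was followed from a single initial conformer. The second minimum sits 4.2 kcal/mol below the first. The path also carries a barrier that comes to 20.3 kcal/mol for the way back.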